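`[N-:4]=[N+:6]=[O:7].COC[CH:2]=[C:5](C)C>>COC[C@@H:2]1[O:7][N:6]=[N:4][C:5]1(C)C`

`[N-:4]=[N+:6]=[O:7].C[C:5](C)=[CH:2]C1CCCC1>>C[C:5]1(C)[N:4]=[N:6][O:7][C@@H:2]1C1CCCC1`

The two reactions drawn here belong to one class: read from left to right, each is a 1,3-dipolar cycloaddition of nitrous oxide to an alkene.

The one change between the two drawings is the group on C2: the methoxymethyl member carries a methoxymethyl group there, the cyclopentyl member a cyclopentyl ring. Everything else is the same. Nitrous oxide is a chain of three atoms, N4, N6 and O7, drawn with a negative charge on the end nitrogen N4 and a positive charge on the central nitrogen N6. The alkene has its double bond between C2 and C5. C5 bears two methyl groups, and C2 bears one hydrogen and the changed group. In the methoxymethyl member, that group is a methylene joined to C2, then an ether oxygen, then a methyl. In the cyclopentyl member, one carbon of a five-membered carbon ring is joined directly to C2. Either way, the group stands on a carbon that takes a new bond. Two bonds form: O7-C2 closes one side of the new ring and N4-C5 closes the other. No bond breaks as drawn: C2-C5 drops to a single bond, and O7-N6 drops to a single bond. N4-N6 is drawn double on both sides. Each product is an uncharged five-membered ring running O7, N6, N4, C5, C2.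

The energies in both media rest on the geometries optimised in the gas phase; for either member a barrier is the height above the separated molecules; which barrier is the lower is said only for gaps over 1.0 kcal/mol; every barrier below is an electronic energy at B3LYP-D3(BJ)/def2-SVP. In the gas phase the barrier is 23.5 kcal/mol for the methoxymethyl member and 22.6 kcal/mol for the cyclopentyl member: the two lie 0.9 kcal/mol apart, too close to call. The methoxymethyl member comes to a barrier of 23.8 kcal/mol in a conductor-like polarizable continuum model of toluene, the cyclopentyl member to one of 22.6 kcal/mol: the cyclopentyl member has the lower barrier, by 1.2 kcal/mol. The change from the gas phase to the conductor-like model of toluene moves the methoxymethyl member's barrier by +0.3 kcal/mol and the cyclopentyl member's by 0.0 kcal/mol; the cyclopentyl member's barrier less the methoxymethyl member's makes a gap of -0.9 kcal/mol before the change and of -1.2 kcal/mol after, a move of 0.3 kcal/mol. With 245 pairs of 216 reactions of this class counted, by size, the median move is 0.2 kcal/mol for a barrier and 0.2 kcal/mol for a gap, and eight gaps of ten move by 0.5 kcal/mol or less; 136 of the pairs have a gap that is called in the gas phase: in the conductor-like model of toluene the order is kept in 129 of these, turned round in none and too close to call in 7; this pair is among those counted. Where a further pair of the class comes in, take the gap in the gas phase as the estimate of the gap in the conductor-like model of toluene, usually to within 0.5 kcal/mol; a single barrier moves no further here than a gap: 0.2 kcal/mol in the median against 0.2 kcal/mol; these numbers leave aside how near the continuum model comes to the truth. For this pair the gap's move is 0.3 kcal/mol: within the 0.5 kcal/mol that covers eight cases of ten; too close to call in the gas phase, the pair's order is called in the conductor-like model of toluene: the cyclopentyl member has the lower barrier.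

How often such an estimate holds was counted on some computed cases of the class; for further cases it may hold less often.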